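Which frontier orbitals face each other in `COC(=O)OC[C:7]#[CH:2].C[S:3][OH:4]>>COC(=O)OC/[CH:7]=[CH:2]/[S@:3](C)=[O:4]`? Two molecules meet here, and each has to be named: partner A is `[CH:2]#[C:7]COC(=O)OC`, which bears C2 and C7, and partner B is `C[S:3][OH:4]`, which bears S3, O4 and H4. One convention stands before any energy: what follows is electronic energy at ωB97M-V/def2-TZVP on geometries from B3LYP-D3(BJ)/def2-SVP in the gas phase, with each barrier counted from the separated molecules, wherever nothing else is named. A careful reader starts with the orbital levels alone. Partner A has the HOMO of partner A at -7.7 eV at B3LYP-D3(BJ)/def2-SVP and the LUMO of partner A at 0.3 eV at B3LYP-D3(BJ)/def2-SVP. Partner B has the HOMO of partner B at -6.1 eV at B3LYP-D3(BJ)/def2-SVP and the LUMO of partner B at -0.1 eV at B3LYP-D3(BJ)/def2-SVP. Which pairing offers the narrower gap? The gap from the HOMO of partner A to the LUMO of partner B at B3LYP-D3(BJ)/def2-SVP, 7.6 eV, is larger than the gap from the HOMO of partner B to the LUMO of partner A at B3LYP-D3(BJ)/def2-SVP, 6.4 eV. The drawn structures come next.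

As drawn, from left to right, this step is a syn addition of a sulfenic acid to an alkyne over five centres, giving the vinyl sulfoxide.

What does the drawing require? S3 carries a methyl group and O4, and O4 carries H4. C2 is the terminal carbon of the triple bond and keeps its own hydrogen. C7 is the inner carbon, joined to the methylene group that leads on to the methyl carbonate. Two bonds form, C2-S3 and C7-H4, and one breaks, O4-H4. O4 stays on S3 from one side of the arrow to the other. What has to be known now? Do these three changes share a single saddle point? How long is each bond there, and how far has each come? Which partner gives up electrons, what does the bending cost, and how high is the climb?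

The path runs in one stage, through a saddle point with a single imaginary frequency of 571i cm-1. The optimised structure has C7-H4 at 1.50 Å and C2-S3 at 2.28 Å and O4-H4 at 1.13 Å at the transition state. The ends of the path supply the reference: O4-H4 measuring 0.97 Å at the reactant end of the path, C7-H4 measuring 1.10 Å at the product end of the path and C2-S3 measuring 1.81 Å. Lengths alone leave the progress open. For a second measure, the charges are IAO charges and the bond orders are of Wiberg's kind, in the IAO basis, at B3LYP-D3(BJ)/def2-SVP.

How far has each bond come? C7-H4 has made 33% of its change in bond order at the transition state, and O4-H4 has made 34% of its change in bond order. C2-S3 has made 51% of its change in bond order. At the transition state, C7-H4 is less advanced than C2-S3, and at the transition state, C2-S3 is further along than O4-H4. Along the path O4-H4 and C7-H4 change together. The three forming and breaking bonds have made 39% of their change in bond order on average at the transition state, and this is an early transition state.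

Which atoms carry the motion in the imaginary mode? C7-H4 makes up 62% of the stretching of the three forming and breaking bonds in the imaginary mode, and O4-H4 makes up 34% of the stretching of the three forming and breaking bonds in the imaginary mode.

Which partner gives up electrons on the way to this point? Partner B has given up 0.24 e of charge at the transition state. What does it cost to bend each partner into its shape at the saddle point? The electronic distortion energy of partner A at B3LYP-D3(BJ)/def2-SVP in the gas phase, 18.8 kcal/mol, is larger than that of partner B, 15.1 kcal/mol. What do the bent partners get back from each other? Their contact brings an electronic interaction energy of -28.7 kcal/mol between the two distorted partners at the transition state at B3LYP-D3(BJ)/def2-SVP in the gas phase.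

Only now comes the height. How high is the climb, and how firm is any single figure for it? In the calculation, keeping the structures of the saddle point and of the minima on both sides as B3LYP-D3(BJ)/def2-SVP gave them, the barrier in electronic energy above the separated molecules in the gas phase is 5.3 kcal/mol at B3LYP-D3(BJ)/def2-SVP, 6.0 kcal/mol at B3LYP-D3(BJ)/6-31G(d), 3.8 kcal/mol at PBE0-D3(BJ)/def2-TZVP, 14.1 kcal/mol at ωB97X-D/6-311+G(d,p) and 11.0 kcal/mol at ωB97M-V/def2-TZVP. Where does the step end? With `COC(=O)OC/C=C/[S@](C)=O` as the product, the calculation gives a -33.4 kcal/mol reaction energy at ωB97M-V/def2-TZVP//B3LYP-D3(BJ)/def2-SVP in the gas phase, in electronic energy, between the separate, relaxed molecules of the two sides.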